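In `F[C:1](/[CH:5]=[CH:4]/CCC[CH:8]=[CH2:2])=[CH2:6]>>F[C:1]1=[CH:5][C@H:4]2CCC[C@@H:8]2[CH2:2][CH2:6]1`, fluorine sits on C1, which also carries the methylene end C6 and is bonded to C5. C5 is doubly bonded to C4, and a chain of three methylene groups runs from C4 to C8. C8 is the inner carbon of the terminal alkene C8-C2, and its outer carbon C2 carries only hydrogens.

The step drawn here, read from left to right, is an intramolecular Diels-Alder reaction.

Two bonds form, C4-C8 and C6-C2. C5-C1 rises to a double bond, while C4-C5, C1-C6 and C8-C2 each drop to a single bond. The product holds a six-membered ring fused to a five-membered ring, and the fluorine stays on the ring double bond. The path treated here passes through a trans transition state, with the ring fusion trans at the saddle point.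

From these structures the forecaster expected a barrier typical of unactivated hydrocarbons. It reasoned that the alkene would carry no activating group and that the fluorine on C1 would only mildly perturb the diene. The forecaster argued that the tether would keep the reacting ends close at a small cost for the trans geometry. The forecaster reasoned that trading two pi bonds for two new single bonds would be downhill, and it expected the new five-membered ring and the ring fusion to take back part of that gain.

Unless something else is named, an energy here is an electronic energy at ωB97M-V/def2-TZVP on geometries from B3LYP-D3(BJ)/def2-SVP in the gas phase and a barrier is counted from the reactant at its lowest located minimum. For the climb to the saddle point, the calculation arrives at a 30.8 kcal/mol barrier above the reactant at its lowest located minimum, in electronic energy at ωB97M-V/def2-TZVP//B3LYP-D3(BJ)/def2-SVP in the gas phase. The blind forecast of 24.0 kcal/mol for the barrier in electronic energy above the reactant at its lowest located minimum at ωB97M-V/def2-TZVP//B3LYP-D3(BJ)/def2-SVP in the gas phase was 6.8 kcal/mol too low.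

Side by side, with the saddle point and the minima on both sides kept as optimised at B3LYP-D3(BJ)/def2-SVP, the barrier in electronic energy above the reactant at its lowest located minimum in the gas phase comes to 26.4 kcal/mol at B3LYP-D3(BJ)/def2-SVP, 30.7 kcal/mol at B3LYP/6-31G(d), 30.5 kcal/mol at M06-2X/def2-TZVP, 31.9 kcal/mol at ωB97X-D/def2-TZVP and 30.8 kcal/mol at ωB97M-V/def2-TZVP. From B3LYP-D3(BJ)/def2-SVP to B3LYP/6-31G(d)//B3LYP-D3(BJ)/def2-SVP the barrier, counted from the reactant at its lowest located minimum, rises by 4.3 kcal/mol; both barriers are in electronic energy in the gas phase. Next in the series, from B3LYP-D3(BJ)/def2-SVP to M06-2X/def2-TZVP//B3LYP-D3(BJ)/def2-SVP the barrier, counted from the reactant at its lowest located minimum, rises by 4.1 kcal/mol; both barriers are in electronic energy in the gas phase. Last of the three, from B3LYP-D3(BJ)/def2-SVP to ωB97X-D/def2-TZVP//B3LYP-D3(BJ)/def2-SVP the barrier, counted from the reactant at its lowest located minimum, rises by 5.5 kcal/mol; both barriers are in electronic energy in the gas phase.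

The step ends with a -39.3 kcal/mol reaction energy between the minima at the two ends of the path, in electronic energy at ωB97M-V/def2-TZVP//B3LYP-D3(BJ)/def2-SVP in the gas phase. The geometry level returns a -36.2 kcal/mol reaction energy between the minima at the two ends of the path, in electronic energy at B3LYP-D3(BJ)/def2-SVP in the gas phase. The step also carries a -35.0 kcal/mol reaction energy between the reactant and the product, each at its lowest located minimum, in electronic energy at ωB97M-V/def2-TZVP//B3LYP-D3(BJ)/def2-SVP in the gas phase. The blind forecast of -39.0 kcal/mol for the reaction energy in electronic energy between the reactant and the product, each at its lowest located minimum at ωB97M-V/def2-TZVP//B3LYP-D3(BJ)/def2-SVP in the gas phase was 4.0 kcal/mol too low.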